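One drawing to go on: `CO[c:4]1[c:11](F)[cH:2][c:8]([O:10][C:3](C)(C)[CH:1]=[CH2:9])[c:6]([C@H](c2ccncc2)N2CC[C@@H](NC(=O)OC(C)(C)C)C2)[cH:12]1>>CO[C:4]1=[C:11](F)[C@@H:2]([CH2:9][CH:1]=[C:3](C)C)[C:8](=[O:10])[C:6]([C@H](c2ccncc2)N2CC[C@@H](NC(=O)OC(C)(C)C)C2)=[CH:12]1`. The forecaster thought of the ring before anything else: the product should be a dienone with the benzene ring gone, and that loss should make the step costly.

The drawing shows the Claisen rearrangement of an allyl aryl ether.

Reading the structures as a chemist would, O10 joins the ring carbon C8 to C3, and C3 carries two methyl groups and a vinyl group made of C1 and C9. C2 is the ring carbon with a hydrogen, between C8 and C11, and C11 bears the fluorine. C6, on the other side of C8, bears the large amine substituent. Across the drawing, C3-O10 breaks and C9-C2 forms. O10-C8 becomes double, C1-C3 becomes double, and C9-C1 drops to a single bond.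

The forecaster expected the two methyl groups on C3 to change matters. It reasoned that a tertiary carbon-oxygen bond would be weaker and that methyl groups and allyl conjugation would stabilize positive charge at C3. It also thought the trisubstituted alkene of the product would help. The forecaster expected these effects to bring the barrier down. It judged that the methoxy group would give some donation and that the fluorine would have a mild effect. The substituent on C6 might raise the reactant energy slightly, to the forecaster. The forecaster reasoned that the stabilized tertiary centre would permit a dissociative transition state. It expected C3-O10 to be stretched well beyond a normal single bond, and it expected C9-C2 to be long.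

A neural network potential named OrbMol v2 produced both geometries and energies.

The scale is gas-phase electronic energy, from the reactant-side minimum.

The step comes out with a 34.8 kcal/mol barrier: the blind guess of 30.0 kcal/mol for the barrier proved 4.8 kcal/mol too low. For the step as a whole, the computation gives an 8.8 kcal/mol reaction energy from start to end of the path. The path began from one starting conformer.

Now the bonds. The bond orders are Wiberg's, by GFN2-xTB. For the two bonds that form and break, the computation returns a bond order of 0.33 for C9-C2 at the transition state and a bond order of 0.25 for C3-O10. Around the ring come a bond order of 1.18 for C8-C2, a bond order of 1.27 for C2-C11 and a bond order of 1.17 for C8-C6. Two further ring bonds show a bond order of 1.42 for C11-C4 and a bond order of 1.55 for C12-C6. On the side chain there are a bond order of 1.41 for C1-C3 and a bond order of 1.48 for C9-C1. The carbonyl-to-be shows a bond order of 1.45 for O10-C8.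

Then the distances. The reactant has C3-O10 measuring 1.45 Å at the reactant end. The saddle point has C3-O10 of length 2.15 Å at the saddle point. The guess of 2.35 Å for C3-O10 lay 0.20 Å too long. The product has C9-C2 measuring 1.57 Å at the end of the path. Back at the saddle point, the picture shows a C9-C2 separation of 2.16 Å at the saddle, and the guess of 2.50 Å for C9-C2 ended up 0.34 Å too long. The potential mimics ωB97M-V in def2-TZVPD. To match DFT on steps of this kind, the energy of the saddle point was lowered by three tenths of a kcal/mol.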